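The forecaster thought of a dipole meeting a triple bond. I start from the same drawing: `CC(C)(C)[N+:3](=[CH2:6])[O-:5].CO[C:8]#[C:1]C>>CO[C:8]1=[C:1](C)[CH2:6][N:3](C(C)(C)C)[O:5]1`. As drawn, from left to right, this step is a 1,3-dipolar cycloaddition of a nitrone to an alkyne. Partner A is `[CH2:6]=[N+:3]([O-:5])C(C)(C)C`, which bears N3, O5 and C6, and partner B is `C[C:1]#[C:8]OC`, which bears C1 and C8.

I read the atoms one by one. N3 carries the tert-butyl group, a formal plus charge and O5, which holds a formal minus charge. C6 is the methylene end, joined to N3 by a double bond. C1-C8 is a triple bond. C8 carries the methoxy group and C1 carries the methyl group. C6-C1 forms and O5-C8 forms, so a ring closes. The product ring holds five atoms: C1, C8, O5, N3 and C6. C6-N3 drops to a single bond. C1-C8 is left as a double bond.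

Now I follow the forecast, one step at a time. The forecaster thought that both new bonds would form in a single transition state. It reasoned that the lone pair of the methoxy oxygen would push electron density onto C1. It reasoned that C8 would carry partial positive character. The forecaster judged that C6 would be the electrophilic end of the dipole. It judged that O5 would be the nucleophilic end. The forecaster concluded that the filled orbital of the alkyne would meet the empty orbital of the nitrone. It expected that orbital pairing to make C6-C1 the more advanced bond. It expected O5-C8 to lag and to be the longer of the two. The forecaster argued that the triple bond would have to bend. It assumed that the polar pairing would give some acceleration. It reasoned that the lost translational and rotational freedom would also count in a free energy. From all this the forecaster guessed a barrier and a length for each forming bond. It expected a central transition state.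

I leave the forecast there and turn to the calculation. I need the energy convention now. To be exact, what follows is free energy (low modes after Grimme, 1 M) at ωB97M-V/def2-TZVP on geometries from B3LYP-D3(BJ)/def2-SVP in the gas phase, with each barrier counted from the separated molecules, wherever nothing else is named.

I want the raw height of the saddle point. The calculation gives a barrier of 7.6 kcal/mol above the separated molecules, in electronic energy at B3LYP-D3(BJ)/def2-SVP in the gas phase. Now I take the full climb. The computed answer is a barrier of 25.8 kcal/mol above the separated molecules, in free energy (low modes after Grimme, 1 M) at ωB97M-V/def2-TZVP//B3LYP-D3(BJ)/def2-SVP in the gas phase. The blind forecast of 27.0 kcal/mol for the barrier in free energy (low modes after Grimme, 1 M) above the separated molecules at ωB97M-V/def2-TZVP//B3LYP-D3(BJ)/def2-SVP in the gas phase was 1.2 kcal/mol too high, which counts as a hit.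

Where does the step end? It closes with a reaction energy that comes to -42.6 kcal/mol between the separate, relaxed molecules of the two sides, in free energy (low modes after Grimme, 1 M) at ωB97M-V/def2-TZVP//B3LYP-D3(BJ)/def2-SVP in the gas phase.

Back to the saddle point. What does shaping each molecule cost? The structure there asks for 11.3 kcal/mol of electronic energy to distort partner A into its transition-state shape at B3LYP-D3(BJ)/def2-SVP in the gas phase. It also asks for 13.1 kcal/mol of electronic energy to distort partner B into its transition-state shape at B3LYP-D3(BJ)/def2-SVP in the gas phase. Against those costs stands an electronic interaction energy of -16.7 kcal/mol between the two distorted partners at the transition state at B3LYP-D3(BJ)/def2-SVP in the gas phase.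

What form does the path take? The path has a single stage.

Next I measure the forming bonds. The optimised structure has a C6-C1 distance of 2.17 Å at the transition state. The forecast of 2.20 Å for C6-C1 was 0.03 Å too long, which counts as a hit. I move to the carbon-oxygen contact, which comes to an O5-C8 distance of 2.22 Å. The forecast of 2.45 Å for O5-C8 was 0.23 Å too long. For scale, I note a C6-C1 distance of 1.50 Å at the product end of the path and an O5-C8 distance of 1.36 Å.

One question remains: how far have the bonds come? I fix the terms here: bond orders are Wiberg bond orders in the IAO basis and charges are IAO charges, at B3LYP-D3(BJ)/def2-SVP. The saddle point holds a C6-C1 bond order of 0.34 at the transition state and an O5-C8 bond order of 0.26. The bonds of the partners stand at a C6-N3 bond order of 1.42, a C1-C8 bond order of 2.34 and an N3-O5 bond order of 1.20. In progress, C6-C1 stands at 33% of its change in bond order. Likewise, O5-C8 stands at 25% of its change in bond order. On average the two forming bonds stand at 29% of their change in bond order. The computed structure has a synchronicity of 0.86 at the transition state. The blind forecast that the transition state would be central does not hold: the saddle point is early.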